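Start where nothing has changed yet, at the reactant `[H]/[N:6]=[C:2](\O)C/[CH:4]=[CH:9]/C`. What does the drawing show? N6 is doubly bonded to C2, and C2 also carries a hydroxyl group and a methylene group. That methylene group links C2 to C4, and C4 is doubly bonded to C9, which bears a methyl group. The product is `C[C@H:9]1[NH:6][C@:2]2(O)C[C@@H:4]21`. Set the two drawings side by side and the list of changes can be read off. C2-C4 forms. C9-N6 forms. C4-C9 drops to a single bond, and C2-N6 drops to a single bond as well. The four reacting atoms, C2, C4, C9 and N6, make up the ring at the transition state.

That list says what changes and is silent on everything a sceptic wants to know. Do the two new bonds close in one sweep, or one after the other? Where on the path does the saddle point lie? How high is the climb, and does a second level of theory put it at another height? Each of these needs a number or a computed fact, and each number needs its conventions laid down beforehand.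

On the conventions for bonding, by bond order is meant the Wiberg bond order in the IAO basis, by charge the IAO charge. On the conventions for energy, the level is B3LYP-D3(BJ)/def2-SVP in the gas phase and the energies are given in electronic energy, unless something else is named; a barrier is counted from the minimum at the reactant end of the path.

Now walk along the path. The thing to look at is the pair of contacts that are open in the reactant: how long is each, and how much bonding does each carry? In the calculation, 26% into the stretch of the path in which the bonds change, the electronic energy at B3LYP-D3(BJ)/def2-SVP in the gas phase stands at 53.5 kcal/mol above the minimum at the reactant end of the path; C2-C4 is 2.35 Å long (bond order 0.04), C9-N6 is 1.81 Å long (0.43).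

Two contacts, two sets of values; a single point does not tell the whole sequence, and the sequence has to be taken from the path as a whole. As for that sequence, along the path C9-N6 changes before C2-C4.

Where, then, is the top? On the same scale, the transition state lies at 41% of the stretch of the path in which the bonds change. What must be known next is the height of that top. The path's own level yields a 59.1 kcal/mol barrier in electronic energy above the minimum at the reactant end of the path at B3LYP-D3(BJ)/def2-SVP in the gas phase. A careful reader asks at once what a different functional with a different basis makes of the same geometries. The single-point energies return a 59.5 kcal/mol barrier in electronic energy above the minimum at the reactant end of the path at ωB97M-V/def2-TZVP//B3LYP-D3(BJ)/def2-SVP in the gas phase.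

One question is left, and it concerns the product end. Look at the same two contacts once again, and at the energy that goes with them, at the close of the stretch: 99% into the stretch of the path in which the bonds change, the electronic energy at B3LYP-D3(BJ)/def2-SVP in the gas phase stands at 39.1 kcal/mol above the minimum at the reactant end of the path; C2-C4 is 1.69 Å long (bond order 0.79), C9-N6 is 1.48 Å long (0.96).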